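`C[B:8](C)[C:3](C)(C)[C:4](C1CC1)=[O:2]`

Notes to self, structures first. B8 carries two methyl groups and is bonded to C3. C3 bears two methyl groups of its own and is bonded to C4, so it has four carbon or boron neighbours and no hydrogen. C4 holds the cyclopropyl ring and is double-bonded to O2. The whole step as drawn: `C[B:8](C)[C:3](C)(C)[C:4](C1CC1)=[O:2]>>C[B:8](C)[O:2][C:4](C1CC1)=[C:3](C)C`. The step drawn here, read from left to right, is a 1,3-shift of boron from carbon to oxygen in an alpha-boryl ketone.

Reading the two sides against each other: B8-O2 forms and B8-C3 breaks. C3-C4 rises to a double bond and C4-O2 drops to a single bond. B8 keeps both methyl groups, and the three-membered ring stays on C4 as drawn.

The forecaster reasoned that the empty orbital on B8 would draw boron toward the lone pair of O2. It expected a boron-oxygen bond in place of a boron-carbon bond to be a strong gain, so the step should run downhill and the transition state should be early. The forecaster expected B8-O2 to change before B8-C3, with boron leaning toward O2 while B8-C3 would still be largely intact. It reasoned that boron bridging C3 and O2 would couple the two changes into a single passage. It reasoned that the empty orbital would offer a low-energy route, and it thought the forming bond would offset the cost of that bridging arrangement.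

Conventions for following the path: unless something else is named, an energy here is an electronic energy at B3LYP-D3(BJ)/def2-SVP in the gas phase and a barrier is counted from the minimum at the reactant end of the path. Likewise, bond orders are Wiberg bond orders in the IAO basis.

Where along the stretch does the transition state lie? 43% of the stretch of the path in which the bonds change lies before the transition state. Now the two bonds at B8: 43% of the way along the stretch of the path in which the bonds change, the electronic energy at B3LYP-D3(BJ)/def2-SVP in the gas phase lies 8.1 kcal/mol above the minimum at the reactant end of the path; B8-O2 measures 1.55 Å (bond order 0.73), B8-C3 measures 1.95 Å (0.49). The blind forecast that the transition state would be early does not hold: at the transition state the two forming and breaking bonds stand, on average, at 52% of their change in bond order; under 40% counts as early and over 60% as late, so it is central; the per cent of the stretch measures something else, the place on the way.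

The climb comes out as a 7.1 kcal/mol barrier at ωB97M-V/def2-TZVP//B3LYP-D3(BJ)/def2-SVP in the gas phase, in electronic energy, above the minimum at the reactant end of the path. Next to it stands an 8.1 kcal/mol barrier at B3LYP-D3(BJ)/def2-SVP in the gas phase, in electronic energy, above the minimum at the reactant end of the path. Regarding the height, the blind forecast of 14.0 kcal/mol for the barrier in electronic energy above the minimum at the reactant end of the path at B3LYP-D3(BJ)/def2-SVP in the gas phase was 5.9 kcal/mol too high.

Do B8-O2 and B8-C3 change together or one after the other? B8-O2 reaches half of its change at 38% of the stretch of the path in which the bonds change, and B8-C3 reaches half of its change at 44% of that stretch. On the sequence itself, the blind forecast that B8-O2 would change before B8-C3 along the path has the numbers leaning in its favour: they put B8-O2 ahead, though not by enough on every measure for a firm call. Shape of the path: the forecast that the path would run in one stage holds: along the path the bonds change in one stage.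

Then B8-O2 and B8-C3 again: 76% of the way along the stretch of the path in which the bonds change, the electronic energy at B3LYP-D3(BJ)/def2-SVP in the gas phase lies 3.3 kcal/mol below the minimum at the reactant end of the path; B8-O2 measures 1.42 Å (bond order 1.01), B8-C3 measures 2.64 Å (0.07). The path goes on beyond the point at 76% of that stretch: the energy there is still 19.0 kcal/mol above the minimum at the product end of the path. Overall the step has a -22.3 kcal/mol reaction energy at B3LYP-D3(BJ)/def2-SVP in the gas phase, in electronic energy, between the minima at the two ends of the path.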